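`Fc1cc(F)cc([C@H:7]([CH2:5][CH:9]=[CH2:1])[CH:2]=[CH2:4])c1>>Fc1cc(F)cc(/[CH:7]=[CH:2]/[CH2:4][CH2:1][CH:9]=[CH2:5])c1`

`c1ccc(O[C@H:7]([CH2:5][CH:9]=[CH2:1])[CH:2]=[CH2:4])cc1>>c1ccc(O/[CH:7]=[CH:2]/[CH2:4][CH2:1][CH:9]=[CH2:5])cc1`

The two reactions drawn here belong to one class: read from left to right, each is a Cope rearrangement.

The 3,5-difluorophenyl member and the phenoxy member share one carbon frame. C7 is a stereocentre carrying one hydrogen and two arms: an allyl arm running C5, C9, C1 and a vinyl arm running C2, C4. Read along the chain, that gives C1, C9, C5, C7, C2, C4, a diene with a double bond at each end. The bond changes are the same in both reactions. C1-C4 forms between the two terminal methylene carbons, and C5-C7 breaks in the same step. C9-C5 rises to a double bond, and so does C7-C2. C1-C9 drops to a single bond, and so does C2-C4. The one group that differs stands on C7, an atom that loses a bond. The 3,5-difluorophenyl member has there a benzene ring joined through carbon, with a fluorine at each meta position. The phenoxy member has a phenyl ring joined through an oxygen atom. Each product is an open chain: a terminal alkene of C5 and C9, then the methylene carbons C1 and C4, then a trans double bond between C2 and C7, with the group on C7.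

A gap is called only where it is larger than 1.0 kcal/mol; a barrier means, for both members, the height above the reactant at its lowest located minimum; the energies in both media rest on the geometries optimised in the gas phase; the barriers are given in electronic energy, all of them at B3LYP-D3(BJ)/def2-SVP.

In the gas phase, the 3,5-difluorophenyl member has a barrier of 27.9 kcal/mol and the phenoxy member one of 31.8 kcal/mol; between the two lies a gap of 3.9 kcal/mol, the 3,5-difluorophenyl member being the lower.

The 3,5-difluorophenyl member comes to a barrier of 27.9 kcal/mol in a conductor-like polarizable continuum model of toluene, the phenoxy member to one of 31.9 kcal/mol; the 3,5-difluorophenyl member's is the lower by 4.0 kcal/mol.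

Set against the gas phase, the conductor-like model of toluene moves the 3,5-difluorophenyl member's barrier by 0.0 kcal/mol and the phenoxy member's by +0.1 kcal/mol; taken as the phenoxy member's barrier less the 3,5-difluorophenyl member's, the gap is +3.9 kcal/mol in the gas phase and +4.0 kcal/mol in the conductor-like model of toluene, a move of 0.1 kcal/mol.

Among 254 counted pairs that 197 reactions of the class form, a single barrier moves by a median of 0.1 kcal/mol, the gap of a pair by a median of 0.1 kcal/mol, signs left aside; eight of ten gaps stay within 0.3 kcal/mol; of the 154 pairs whose gap is called in the gas phase, the order in the conductor-like model of toluene is the same in 150, the reverse in none and too close to call in 4; the count takes in this pair too.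

When a further pair of the class is taken up, carry the gap over from the gas phase to the conductor-like model of toluene unchanged and allow 0.3 kcal/mol, which covers eight cases of ten; a barrier's own median move, 0.1 kcal/mol, does not exceed a gap's 0.1 kcal/mol; none of these numbers says how accurate the continuum model is.

This pair's gap moves by 0.1 kcal/mol, within the allowance of 0.3 kcal/mol; the order of the two holds, with the 3,5-difluorophenyl member the lower in the gas phase as in the conductor-like model of toluene.

How often such an estimate holds was counted on some computed cases of the class; for further cases it may hold less often.

The gas-phase barriers are better taken from ωB97M-V/def2-TZVP, which on the same geometries gives 35.4 kcal/mol for the 3,5-difluorophenyl member and 39.0 kcal/mol for the phenoxy member.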